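`CC1(C)CCn2nc(COc3ccccc3)cc2[C:7]1=[O:6].[FeH2:8]<-1<-2(<-[C-]#[O+])<-[NH:4](CC[P:3]2(C)C)CC[P:5]1(C)C`

The groups next to the metal come first, and Fe8 carries all of them in this step: `CC1(C)CCn2nc(COc3ccccc3)cc2[C:7]1=[O:6].[FeH2:8]<-1<-2(<-[C-]#[O+])<-[NH:4](CC[P:3]2(C)C)CC[P:5]1(C)C>>CC1(C)CCn2nc(COc3ccccc3)cc2[C@@H:7]1[O-:6].[FeH+:8]<-1<-2(<-[P:5](C)(C)CC[NH:4]2CC[P:3]1(C)C)<-[C-]#[O+]`. An arrow in the drawing is a bond whose two electrons come from the ligand. The ligands on Fe8 at the start include carbon monoxide and an amine pincer with two dimethylphosphino arms. The pincer reaches Fe8 through N4, P3 and P5, each phosphorus arm runs along a two-carbon chain from N4, and H4 sits on N4. Fe8 also holds two hydrides, H8a and H8b. A neural network potential named OrbMol v2 yielded the energies and coordinates. The other partner is a ketone: C7 and O6 form its carbonyl, in a six-membered ring that holds a carbon with two methyl groups and shares an edge with a pyrazole bearing a phenoxymethyl group. The two molecules make up a single complex at the start. The drawing shows a hydride transfer from iron to a carbonyl carbon, which gives an ion pair. In the drawing C7-H8b forms, and Fe8-H8b breaks. H4 stays on N4, and at the end it holds O6 in an ion pair, and its own move was not followed. In the drawn end, O6 carries the negative charge, Fe8 carries the positive one, and C7 is a stereocentre. Now the open questions. How far has H8b travelled from Fe8 to C7 at the saddle point? Does H4 already reach O6 there? Does H8b lose all contact with Fe8 after the step? And what does the whole step cost in energy? All three points were computed with paired spins, as a singlet. Bond lengths at the start and the end are left out, as too few were checked. Start with the moving hydrogen. C7-H8b is 1.61 Å at the transition state, and Fe8-H8b measures 1.69 Å at the saddle. Next, the oxygen and its neighbours. At the saddle point O6···H4 stands at 1.72 Å, and N4-H4 comes to 1.04 Å in the transition structure. At the transition state O6-C7 reads 1.25 Å, and at the transition state Fe8-H8a measures 1.53 Å. Then the pincer. Fe8-P3 measures 2.19 Å at the saddle, and Fe8-P5 is 2.19 Å in the transition structure. Fe8-N4 is 2.06 Å at the saddle. Now the last point. At the end H8b still bridges to Fe8, though the drawing shows no bond. On to the energies. OrbMol v2 imitates ωB97M-V/def2-TZVPD, and a small network trained at this level on like steps corrected its electronic energies. Zero-point energy is left out of the electronic energies, and a hydrogen moves in this step. The zero is the starting form, in gas-phase electronic energy. The step passes over a saddle point 10.9 kcal/mol above the start. The barrier counts from one arrangement and conformer of the partners, and a lower one is not ruled out. The end lies 6.7 kcal/mol above the start, and the ion pair faces a return barrier of 4.2 kcal/mol.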